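`Clc1ccc([CH:5]=[N+:6]=[N-:8])cc1.COC(=O)C[C:9]#[CH:3]`

Look at the ring of five atoms, C5, N6, N8, C9 and C3, in which the bonds change here: `Clc1ccc([CH:5]=[N+:6]=[N-:8])cc1.COC(=O)C[C:9]#[CH:3]>>COC(=O)C[C:9]1=[CH:3][C@@H:5](c2ccc(Cl)cc2)[N:6]=[N:8]1`. On the left, C5, N6 and N8 make up the diazo unit of `[N-:8]=[N+:6]=[CH:5]c1ccc(Cl)cc1`, with the chlorophenyl ring on C5. C9 and C3 are the two ends of the triple bond in `[CH:3]#[C:9]CC(=O)OC`, and C9 carries the methylene group that leads to the ester group. What has to happen? Two bonds form, C5-C3 and N8-C9. C5-N6 drops to a single bond. C3-C9 is drawn triple on the left and double on the right.

The step drawn here, read from left to right, is a 1,3-dipolar cycloaddition of a diazo compound to an alkyne.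

How high is the pass on the way to that ring? And when you quote "the barrier" of one saddle point, which number do you mean? Before any energy, you need the setting, unless another is named: electronic energy, ωB97M-V/def2-TZVP//B3LYP-D3(BJ)/def2-SVP, the gas phase, with a barrier measured from the separated molecules.

Start with the bare quantity. For this saddle point, the calculation gives a barrier that comes to 13.7 kcal/mol above the separated molecules, in electronic energy at ωB97M-V/def2-TZVP//B3LYP-D3(BJ)/def2-SVP in the gas phase. Is that the whole answer? Let us go through the other kinds of energy, one at a time.

Zero-point energy is the vibrational energy that a molecule keeps even in its lowest vibrational state. Once it is included, you read a barrier that comes to 14.9 kcal/mol above the separated molecules, in electronic energy with zero-point energy at ωB97M-V/def2-TZVP//B3LYP-D3(BJ)/def2-SVP in the gas phase. The geometry level tells the same step in its own terms: at B3LYP-D3(BJ)/def2-SVP in the gas phase, electronic energy with zero-point energy in place of electronic energy raises the barrier, counted from the separated molecules, by 1.2 kcal/mol.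

What about enthalpy? Here the calculation has a barrier that comes to 14.4 kcal/mol above the separated molecules, in enthalpy at ωB97M-V/def2-TZVP//B3LYP-D3(BJ)/def2-SVP in the gas phase. Again from the geometry level, at B3LYP-D3(BJ)/def2-SVP in the gas phase, enthalpy in place of electronic energy moves the barrier, counted from the separated molecules, by 0.7 kcal/mol: the two values count as about the same.

Now for free energy, and you meet a barrier that comes to 28.2 kcal/mol above the separated molecules, in free energy (harmonic, 1 atm) at ωB97M-V/def2-TZVP//B3LYP-D3(BJ)/def2-SVP in the gas phase. The matching entry from the geometry level runs like this: at B3LYP-D3(BJ)/def2-SVP in the gas phase, free energy (harmonic, 1 atm) in place of electronic energy raises the barrier, counted from the separated molecules, by 14.5 kcal/mol.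

What happens when the low modes get their own treatment? The saddle point then carries a barrier that comes to 29.2 kcal/mol above the separated molecules, in free energy (low modes after Grimme, 1 atm) at ωB97M-V/def2-TZVP//B3LYP-D3(BJ)/def2-SVP in the gas phase.

One choice remains, the standard state. With the harmonic treatment, you arrive at a barrier that comes to 26.3 kcal/mol above the separated molecules, in free energy (harmonic, 1 M) at ωB97M-V/def2-TZVP//B3LYP-D3(BJ)/def2-SVP in the gas phase. With the low modes treated as before, the calculation reports a barrier that comes to 27.3 kcal/mol above the separated molecules, in free energy (low modes after Grimme, 1 M) at ωB97M-V/def2-TZVP//B3LYP-D3(BJ)/def2-SVP in the gas phase.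

And where does the step lead? The path has a -49.0 kcal/mol reaction energy between the minima at the two ends of the path, in electronic energy at ωB97M-V/def2-TZVP//B3LYP-D3(BJ)/def2-SVP in the gas phase. The geometry level has a -43.0 kcal/mol reaction energy between the minima at the two ends of the path, in electronic energy at B3LYP-D3(BJ)/def2-SVP in the gas phase.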